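How far has each changing bond come at the transition state of this step? The reaction as drawn is `C1COC([C:5]#[CH:1])O1.C[BH:9]C>>C[B:9](C)[C:5](C1OCCO1)=[CH2:1]`. The step drawn here, read from left to right, is a hydroboration of an alkyne by a free monomeric borane, boron and hydrogen adding to one side over four centres. Partner A is `[CH:1]#[C:5]C1OCCO1`, which bears C1 and C5, and partner B is `C[BH:9]C`, which bears H9 and B9.

In the drawn structures, C5 carries a five-membered ring with two oxygen atoms, attached through the ring carbon that stands between those oxygens. C1 is the terminal alkyne carbon and carries one hydrogen. B9 carries two methyl groups and H9. Two bonds form, C5-B9 and C1-H9, and B9-H9 breaks; in the same step the triple bond C5-C1 drops to a double bond. Boron ends on the carbon that bears the ring, and H9 ends on the terminal carbon. Three questions stay open: how long are these bonds at the saddle point, which partner gives electrons to the other, and how high is the barrier?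

The optimised saddle point, which has a single imaginary frequency of 209i cm-1, shows 1.85 Å for C5-B9 and 1.95 Å for C1-H9 and 1.24 Å for B9-H9 at the transition state. The ends of the path supply the reference distances: B9-H9 measuring 1.22 Å at the reactant end of the path, C5-B9 measuring 1.57 Å at the product end of the path and C1-H9 measuring 1.09 Å. Distances leave the progress of each bond open, so bond orders come next. Throughout, the charges are IAO charges and the bond orders are of Wiberg's kind, in the IAO basis, at B3LYP-D3(BJ)/def2-SVP. C5-B9 has covered 44% of the way to its product bond order at the transition state, B9-H9 has covered 17% of the way to its product bond order, and C1-H9 has covered 9% of the way to its product bond order. At the transition state, C5-B9 is further along than B9-H9. Across the step, the three forming and breaking bonds have made 23% of their change in bond order on average at the transition state, and the transition state is early. Does an intermediate interrupt the path? The path has a single stage. What moves at the saddle point? Of the stretching of the three forming and breaking bonds in the imaginary mode, C1-H9 makes up 67%.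

Which partner gives electrons? The frontier orbitals offer two routes, and the gap from the HOMO of partner A to the LUMO of partner B at B3LYP-D3(BJ)/def2-SVP, 6.6 eV, is smaller than the gap from the HOMO of partner B to the LUMO of partner A at B3LYP-D3(BJ)/def2-SVP, 8.9 eV. As for the charge itself, partner A has given up 0.24 e of charge at the transition state, and partner B has taken up 0.24 e of charge at the transition state. Atom by atom, B9 carries 0.21 e on B9 at the reactant end of the path, and then 0.03 e on B9 at the transition state. C1 carries -0.19 e on C1 at the reactant end of the path, and then -0.07 e on C1 at the transition state.

Now the height of the climb. Energies are given in electronic energy at ωB97M-V/def2-TZVP//B3LYP-D3(BJ)/def2-SVP in the gas phase and a barrier is counted from the complex of the two partners, unless something else is named. The calculation gives a 6.5 kcal/mol barrier above the complex of the two partners, in electronic energy at ωB97M-V/def2-TZVP//B3LYP-D3(BJ)/def2-SVP in the gas phase. Where does the step end? The path closes with a reaction energy of -49.6 kcal/mol between the minima at the two ends of the path, in electronic energy at ωB97M-V/def2-TZVP//B3LYP-D3(BJ)/def2-SVP in the gas phase.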